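`CO[C:6](=[CH2:8])[CH-:5][N+:7]#[C:1]c1ccc(Br)cc1`

A: One bond has to be made, C1-C8, and the drawing shows none that breaks: `CO[C:6](=[CH2:8])[CH-:5][N+:7]#[C:1]c1ccc(Br)cc1>>CO[C:6]1=[CH:5][N:7]=[C:1](c2ccc(Br)cc2)[CH2:8]1`. As drawn, from left to right, this step is a 1,5-electrocyclisation of a C-vinyl nitrile ylide.

B: Read the left side for me, atom by atom.

A: C1 bears the bromophenyl ring and is joined to N7 by a triple bond. N7 carries the formal plus charge and C5, its neighbour, the formal minus charge. C5 has one hydrogen and is bonded to C6. C6 holds the methoxy group and a double bond to the methylene end, C8.

B: Now the right side, and the other bonds that differ in the drawing.

A: C5-C6 rises to a double bond and C6-C8 drops to a single bond. C1-N7 is drawn triple on the left and double on the right. Both formal charges are gone. The right side holds a five-membered ring, with the methoxy group on one ring carbon and the bromophenyl ring on another. On the left, C1 and C8 stand at the two ends of a chain, with N7, C5 and C6 between them.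

B: In which terms do we read the numbers?

A: Unless the sentence names something else, read every energy as electronic energy at B3LYP-D3(BJ)/def2-SVP in the gas phase and every barrier as measured from the minimum at the reactant end of the path. Charges are IAO charges and bond orders are Wiberg bond orders in the IAO basis.

B: Take C1-C8 as the bond to watch.

A: In the calculation, once 1% of the stretch of the path in which the bonds change lies behind, the electronic energy at B3LYP-D3(BJ)/def2-SVP in the gas phase has come to 9.3 kcal/mol above the minimum at the reactant end of the path; C1-C8 measures 2.76 Å (bond order 0.12).

B: Where does the transition state lie?

A: The transition state lies at 31% of the stretch of the path in which the bonds change.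

B: What does C1-C8 measure there?

A: Once 31% of the stretch of the path in which the bonds change lies behind, the electronic energy at B3LYP-D3(BJ)/def2-SVP in the gas phase has come to 12.4 kcal/mol above the minimum at the reactant end of the path; C1-C8 measures 2.43 Å (bond order 0.30).

B: How high is the barrier?

A: The climb comes out as a 12.4 kcal/mol barrier above the minimum at the reactant end of the path, in electronic energy at B3LYP-D3(BJ)/def2-SVP in the gas phase. Beside it stands an 11.2 kcal/mol barrier above the minimum at the reactant end of the path, in electronic energy at ωB97M-V/def2-TZVP//B3LYP-D3(BJ)/def2-SVP in the gas phase. The path has a single stage.

B: How far has the bond change come at the transition state?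

A: Judged by how far the bond change has come at the transition state, 25% (under 40% early, over 60% late), the transition state is early; the per cent of the stretch says where it lies on the way, which is another measure.

B: At which point of the stretch is C1-C8 midway through its change?

A: C1-C8 reaches half of its change at 50% of the stretch of the path in which the bonds change.

B: What does C1-C8 measure at the close of the stretch?

A: Once 100% of the stretch of the path in which the bonds change lies behind, the electronic energy at B3LYP-D3(BJ)/def2-SVP in the gas phase has come to 23.2 kcal/mol below the minimum at the reactant end of the path; C1-C8 measures 1.64 Å (bond order 0.95). The point at 100% of that stretch is not the path's end: its energy stands 16.3 kcal/mol above the minimum at the product end of the path. The step has a reaction energy of -39.5 kcal/mol between the minima at the two ends of the path, in electronic energy at B3LYP-D3(BJ)/def2-SVP in the gas phase.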